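Which bonds have to be broken and made between the labelled atoms of `CCOC(=O)c1ccc(-[c:8]2[n:7][s:2][c:3](=O)[o:1]2)cc1>>CCOC(=O)c1ccc([C:8]#[N+:7][S-:2])cc1.O=[C:3]=[O:1]`, and what barrier does this step have? As drawn, from left to right, this step is a loss of carbon dioxide from a 1,3,4-oxathiazol-2-one to a nitrile sulfide. The bonds C8-O1 and S2-C3 have to break. C8-N7 rises to a triple bond, and C3-O1 rises to a double bond. No bond forms between two atoms that are unbonded in the reactant. The reactant `CCOC(=O)c1ccc(-[c:8]2[n:7][s:2][c:3](=O)[o:1]2)cc1` is one molecule, and its five-membered ring runs through C8, N7, S2, C3 and O1 and back to C8. C8 is the ring carbon bonded to N7 and O1, and it carries a benzene ring as its one substituent. That benzene ring bears an ethyl ester group para to C8. C3 is the carbonyl carbon of the five-membered ring: it is bonded to S2 and O1 and bears an unlabelled oxygen by a double bond. S2 has N7 and C3 as its two neighbours, and N7 has S2 and C8. The nitrogen-sulfur bond is drawn as a single bond on both sides of the arrow, and the ester group and the benzene ring are drawn unchanged. The step gives two molecules. In `CCOC(=O)c1ccc([C:8]#[N+:7][S-:2])cc1` the five-membered ring is gone: C8 keeps its aryl group and has a triple bond to N7, which carries a formal positive charge, and S2 is a terminal atom on N7 with a formal negative charge. In `O=[C:3]=[O:1]` C3 bears O1 and the former carbonyl oxygen by two double bonds. Gas phase, electronic energies, barriers from the reactant at its lowest located minimum; the geometries come from B3LYP-D3(BJ)/def2-SVP. The barrier of this step: 34.2 kcal/mol at B3LYP-D3(BJ)/def2-SVP; 42.2 kcal/mol at ωB97M-V/def2-TZVP; the move, +8.0 kcal/mol. Among the 97 steps of its class computed alike the median move is +7.5 kcal/mol; between +6.5 kcal/mol and +8.0 kcal/mol lie eight of ten: this step lies at the upper edge of that span. In eight of ten or more of these steps the class's median, added to the barrier at B3LYP-D3(BJ)/def2-SVP, gave the barrier at ωB97M-V/def2-TZVP to within 1.0 kcal/mol: on a next step of the class computed alike allow for that much. Tried on this step: 41.7 kcal/mol expected, 42.2 kcal/mol found at ωB97M-V/def2-TZVP: off by 0.5 kcal/mol, inside the allowance.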